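Question: for `C[N:2]1C[C@H:1]1C#N>>C[NH+:2]1C[C-:1]1C#N`, how high is the barrier, how long are the two changing bonds at the transition state, and where on the path does the transition state lie?

On seeing the structures, the forecaster thought of a hydrogen shift between neighbours in the aziridine ring. The reactant `C[N:2]1C[C@H:1]1C#N` is a ring of three atoms. C1 carries the cyano group and H1, and N2 carries the methyl group. In the product `C[NH+:2]1C[C-:1]1C#N` the ring is still closed, N2 bears a formal positive charge and C1 a formal negative charge. C1-H1 breaks and N2-H1 forms, and the reacting atoms C1, N2 and H1 make up a ring of three atoms at the transition state.

The forecaster reasoned that a hydrogen bridging two directly bonded atoms would have to pass through a tight arrangement of three centres. It reasoned that the hydrogen would leave the carbon sideways and would meet the lone pair on nitrogen with poor overlap. The forecaster held that a shift of this kind should carry a high barrier of its own. The forecaster argued that separating charge with no surrounding medium should cost energy, and that the cyano group and the adjacent positive nitrogen would give back only part of it. The forecaster concluded that the barrier should be this cost plus the price of the bridge. From the same cost the forecaster inferred that the transition state should be late, with the bond to carbon expected to be stretched and the bond to nitrogen expected to be already fairly short.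

Now the calculation, geometry to begin with. The hydrogen starts out with a C1-H1 distance of 1.10 Å at the reactant end of the path. At the saddle point the calculation gives lengths of 1.23 Å for N2-H1 and 1.34 Å for C1-H1 at the transition state. The hydrogen ends with an N2-H1 distance of 1.03 Å at the product end of the path. The saddle point has a single imaginary frequency of 1290i cm-1, and the path runs in one stage.

How far have the two bonds come at that point? For what follows, charges are IAO charges and bond orders are Wiberg bond orders in the IAO basis, at B3LYP-D3(BJ)/def2-SVP. The calculation gives a bond order of 0.46 for N2-H1 at the transition state and a bond order of 0.43 for C1-H1. On the scale of the whole change, the two forming and breaking bonds have made 53% of their change in bond order on average. The charges tell where the electrons sit as the hydrogen moves. The calculation gives -0.07 e on C1 at the reactant end of the path and 0.15 e on H1. At the saddle point it gives -0.20 e on C1 at the transition state and 0.25 e on H1.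

The energies come next, and what follows is electronic energy at M06-2X/def2-TZVP on geometries from B3LYP-D3(BJ)/def2-SVP in the gas phase wherever nothing else is named, with each barrier counted from the minimum at the reactant end of the path. For the climb the calculation gives a barrier of 75.7 kcal/mol in electronic energy above the minimum at the reactant end of the path at M06-2X/def2-TZVP//B3LYP-D3(BJ)/def2-SVP in the gas phase. For the whole step it gives a reaction energy of 38.1 kcal/mol in electronic energy between the minima at the two ends of the path at M06-2X/def2-TZVP//B3LYP-D3(BJ)/def2-SVP in the gas phase.

The verdicts follow, guess by guess. On the bond to nitrogen: the blind forecast of 1.25 Å for N2-H1 at the transition state came out 0.02 Å too long, which counts as a hit. On the bond to carbon: the forecast of 1.35 Å for C1-H1 came out 0.01 Å too long, which counts as a hit. On the place of the saddle point along the path: the blind forecast that the transition state would be late does not hold: this is a central transition state. On the height of the climb: the blind forecast of 48.0 kcal/mol for the barrier in electronic energy above the minimum at the reactant end of the path at M06-2X/def2-TZVP//B3LYP-D3(BJ)/def2-SVP in the gas phase came out 27.7 kcal/mol too low.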